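What does the barrier of this step come to, and how does its value depend on the kind of energy quoted?

In `C[C:9]#[N+:7][N-:3]/[CH:1]=[N:4]/c1ccc(C(F)(F)F)cc1>>C[c:9]1[n:7][n:3][cH:1][n:4]1-c1ccc(C(F)(F)F)cc1`, C9 carries a methyl group and is drawn triply bonded to N7, which bears a formal positive charge. N3, the neighbour of N7, bears a formal negative charge and is joined to C1, a carbon with one hydrogen. C1 is drawn double-bonded to N4, and N4 carries a phenyl ring with a trifluoromethyl group. The drawn product holds a five-membered ring. C9-N4 is the one new bond. N3-C1 rises to a double bond, C9-N7 drops to a double bond, and C1-N4 drops to a single bond.

The step drawn here, read from left to right, is a ring closure of an N-imidoyl nitrile imine to a 4H-1,2,4-triazole.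

How high does the saddle point stand over the reactant? Does that height stay put when zero-point energy, enthalpy and free energy take the place of the electronic energy? And where does the step end?

The level is ωB97M-V/def2-TZVP//B3LYP-D3(BJ)/def2-SVP in the gas phase, the energies are given in electronic energy and a barrier is counted from the reactant at its lowest located minimum, unless something else is named. For this step the calculation finds a 5.0 kcal/mol barrier in electronic energy above the reactant at its lowest located minimum at ωB97M-V/def2-TZVP//B3LYP-D3(BJ)/def2-SVP in the gas phase.

Zero-point energy is the vibrational energy that a molecule retains even in its lowest vibrational state. Once it is included, the step has a 4.5 kcal/mol barrier in electronic energy with zero-point energy above the reactant at its lowest located minimum at ωB97M-V/def2-TZVP//B3LYP-D3(BJ)/def2-SVP in the gas phase. As a shift, the barrier, counted from the reactant at its lowest located minimum, moves by 0.5 kcal/mol when electronic energy with zero-point energy takes the place of electronic energy at B3LYP-D3(BJ)/def2-SVP in the gas phase: the two values count as about the same.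

Enthalpy is the next kind of energy, and here the step shows a 3.9 kcal/mol barrier in enthalpy above the reactant at its lowest located minimum at ωB97M-V/def2-TZVP//B3LYP-D3(BJ)/def2-SVP in the gas phase. Stated as a shift, the barrier, counted from the reactant at its lowest located minimum, falls by 1.1 kcal/mol when enthalpy takes the place of electronic energy at B3LYP-D3(BJ)/def2-SVP in the gas phase.

Free energy comes next, and the calculation assigns the step a 6.3 kcal/mol barrier in free energy (harmonic, 1 atm) above the reactant at its lowest located minimum at ωB97M-V/def2-TZVP//B3LYP-D3(BJ)/def2-SVP in the gas phase. In shift form, the barrier, counted from the reactant at its lowest located minimum, rises by 1.3 kcal/mol when free energy (harmonic, 1 atm) takes the place of electronic energy at B3LYP-D3(BJ)/def2-SVP in the gas phase.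

What becomes of this figure when the low modes are handled after Grimme? The step then has a 5.5 kcal/mol barrier in free energy (low modes after Grimme, 1 atm) above the reactant at its lowest located minimum at ωB97M-V/def2-TZVP//B3LYP-D3(BJ)/def2-SVP in the gas phase. As a shift, the barrier, counted from the reactant at its lowest located minimum, moves by 0.5 kcal/mol when free energy (low modes after Grimme, 1 atm) takes the place of electronic energy at B3LYP-D3(BJ)/def2-SVP in the gas phase: the two values count as about the same.

The standard state remains. With the harmonic treatment, the new standard state gives a 6.3 kcal/mol barrier in free energy (harmonic, 1 M) above the reactant at its lowest located minimum at ωB97M-V/def2-TZVP//B3LYP-D3(BJ)/def2-SVP in the gas phase. With the Grimme treatment, it gives a 5.5 kcal/mol barrier in free energy (low modes after Grimme, 1 M) above the reactant at its lowest located minimum at ωB97M-V/def2-TZVP//B3LYP-D3(BJ)/def2-SVP in the gas phase.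

The path ends at the product. The step has a reaction energy that comes to -54.4 kcal/mol in electronic energy between the minima at the two ends of the path at ωB97M-V/def2-TZVP//B3LYP-D3(BJ)/def2-SVP in the gas phase. The step also shows a reaction energy that comes to -46.7 kcal/mol in electronic energy between the minima at the two ends of the path at B3LYP-D3(BJ)/def2-SVP in the gas phase.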